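Drawn as `N[N:12]=[C:2]=O.N[CH:10]=[O:11]>>N[N:12]1[C:2](=O)[O:11][CH:10]1N`, the first reaction carries four named atoms. N12 is the inner nitrogen of an amino isocyanate: it bears an amino group on one side and a double bond to C2 on the other. C2 is the central carbon of the isocyanate group, with one double bond to N12 and another to a terminal oxygen that has no label. C10 is the carbonyl carbon of formamide, and it bears an amino group and one hydrogen. O11 is the carbonyl oxygen of formamide, and its double bond to C10 is the one bond it has.

Drawn as `O/[N:13]=[O+:8]/[CH2-:5].C#[CH:6]>>C#[C:6][N:13](O)[O:8][CH3:5]`, the second reaction carries five named atoms. C5 is a methylene end with two hydrogens and a formal negative charge, joined by a single bond to O8. O8 carries a formal positive charge and stands between C5 and N13, with a double bond to N13. N13 bears a hydroxyl group in addition to that double bond. C6 is a carbon of acetylene, joined by a triple bond to the other carbon, which has an unnamed hydrogen of its own. H6 is the hydrogen on C6.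

The isocyanate and formamide end as a ring. N12-C10 forms. C2-O11 forms. C10-O11 drops to a single bond, and N12-C2 drops to a single bond. Reading round the product gives N12, C2, O11, C10 and back to N12, a four-membered ring of one nitrogen, one oxygen and two carbons. C2 keeps its terminal oxygen, and the ring therefore carries a carbonyl group at C2. N12 now has three single bonds: to its amino group, to C2 and to C10. C10 now has four single bonds: to O11, to N12, to its amino group and to its hydrogen. O11 has become a ring oxygen between C2 and C10. Every hydrogen in this drawing ends on the atom that carried it at the start, and neither side shows a formal charge.

The charged methylene compound and acetylene end as an open chain. C6-H6 breaks, and N13-C6 forms. C5-H6 forms. C5 now carries three hydrogens and is a methyl group, while C6 bears N13 in the place that H6 held. O8 keeps its drawn single bond to C5, and O8 and C5 make up a methoxy group on N13. N13 now has three single bonds: to C6, to its hydroxyl oxygen and to O8. The formal charges on C5 and O8 are gone from the product. The triple bond at C6 is drawn on both sides of the arrow, and the product is an alkyne with nitrogen on one end.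

Set beside each other, the drawings share several features. Each product holds every atom of its starting materials, and nothing leaves. A new carbon-nitrogen bond appears in each product. The differences are just as plain to read. The first reaction closes a ring, and the second builds a chain. The first reaction starts from neutral structures, and the second starts from a structure with a pair of formal charges. The first reaction adds a new carbon-oxygen link, and the second reaction adds a new link from carbon to hydrogen. Each drawing also leaves some groups untouched: the amino groups in the first reaction, the hydroxyl group and the triple bond in the second.

Side by side, in the second reaction a hydrogen is among the atoms whose bonds form or break, in the first reaction none is; both start from two molecules and end as one; the two are paired because their electronic barriers lie within 5.0 kcal/mol, their heavy atoms within three, they share no molecule and are not of one class. The level is ωB97M-V/def2-TZVP on geometries from B3LYP-D3(BJ)/def2-SVP in the gas phase throughout; each barrier is counted from the separated molecules. Temperature 298.15 K; zero-point and thermal terms from a frequency calculation at B3LYP-D3(BJ)/def2-SVP. The first reaction's barrier in kcal/mol: electronic energy 19.1; with zero-point energy 20.9; enthalpy 19.7; free energy (harmonic, 1 atm) 33.1; free energy (low modes after Grimme, 1 M) 31.2. For the second reaction, in kcal/mol: 15.2 in electronic energy, 16.0 with zero-point energy, 14.7 as an enthalpy, 25.8 as a free energy (harmonic, 1 atm), 23.9 as a free energy (low modes after Grimme, 1 M). From 1 atm to 1 M both free-energy barriers fall by 1.9 kcal/mol at 298.15 K (RT ln 24.46): in each reaction two molecules become one saddle point. Apart from the standard state, the last step moves the first reaction's barrier by about +0.1 and the second's by about 0.0 kcal/mol: the low modes' treatment after Grimme. In electronic energy the first reaction's barrier is the higher by 3.9 kcal/mol, in free energy (low modes after Grimme, 1 M) by 7.3 kcal/mol: the gap has grown by 3.4 kcal/mol. Zero-point energy changes the first reaction's barrier less the second's by +1.0, the step to enthalpy by +0.1, the step to free energy by +2.3 and the last step by 0.0 kcal/mol; a plus raises the first reaction's barrier against the second's. No other step moves the gap as far as the step to free energy does; that step leads in 42 of every 100 pairs of this kind (a hydrogen at the changing bonds in one reaction alone; both from two molecules to one) chosen as this one is, computed alike, in which one step leads at all. Going from enthalpy to free energy (harmonic, 1 atm) moves the first reaction's barrier by +13.4 and the second reaction's by +11.1 kcal/mol: the first reaction's step is the higher by 2.3 kcal/mol. Of the first reaction's step of +13.4 kcal/mol from enthalpy to free energy (harmonic, 1 atm), translation gives +10.6, rotation +4.9, the vibrations -2.1 kcal/mol. The second reaction's step from enthalpy to free energy (harmonic, 1 atm), +11.1 kcal/mol, by its parts: +10.3 from translation, +2.2 from rotation, -1.4 kcal/mol from vibrations. From the motion of whole molecules (translation and rotation) come 3.0 kcal/mol between the two steps, and 0.7 kcal/mol of that is taken back by the vibrations; the larger of the two differences comes from the motion of whole molecules in 82 of 100 pairs of this kind in which this step leads. As in 67 of 100 pairs of this kind, the reaction with a hydrogen among the atoms whose bonds form or break has the lower zero-point step; this share is counted over all pairs of the kind, and asks only which zero-point step is the lower.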